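In `C1CC1[NH2+:7][BH3-:4].C/[CH:9]=[N:5]/C>>C1CC1[NH:7][BH2:4].C[CH2:9][NH:5]C`, which bonds have to be made and which broken?

The step drawn here, read from left to right, is a transfer of two hydrogens from an amine borane to an imine. On the product side H7-N5 and H4-C9 are new, and H7-N7 and B4-H4 are gone. H7 passes from N7 to N5, and H4 passes from B4 to C9. On the left stands the amine borane: N7 carries a formal positive charge, a cyclopropyl group, H7 and one further hydrogen, and B4 carries a formal negative charge, H4 and two further hydrogens. Beside it stands the imine, with a methyl group and one hydrogen on C9 and a methyl group on N5. C9-N5 drops to a single bond. On the right, N7 and B4 are neutral in the boron-nitrogen product, with the cyclopropyl group and one hydrogen on N7 and two hydrogens on B4. The second product is ethylmethylamine, with H4, one further hydrogen and a methyl group on C9, and H7 and a methyl group on N5.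

The two levels differ in how the energy is computed, not in the structures: the geometries are those of B3LYP-D3(BJ)/def2-SVP; by reaction energy is meant the difference between the separate, relaxed molecules of the two sides; the comparison is of electronic energies in the gas phase. The reaction energy of this step is -25.9 kcal/mol at B3LYP-D3(BJ)/def2-SVP, -24.9 kcal/mol at B3LYP-D3(BJ)/def2-TZVP; that is a shift of +1.0 kcal/mol. Within the class, over 127 counted steps, the median shift is +1.1 kcal/mol, with eight of ten between +0.5 kcal/mol and +1.8 kcal/mol; this step, one of those counted, lies inside that span. With a further step of this class in hand, its reaction energy at B3LYP-D3(BJ)/def2-SVP plus 1.1 kcal/mol stands for the one at B3LYP-D3(BJ)/def2-TZVP, usually to within 0.7 kcal/mol, as far as that span reaches from the median; it is the shift's spread that the margin measures: how near either level comes to the true value is another matter. For this step the rule yields -25.9 kcal/mol plus 1.1 kcal/mol, that is -24.8 kcal/mol, where B3LYP-D3(BJ)/def2-TZVP gives -24.9 kcal/mol, a gap of 0.1 kcal/mol, inside the margin.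

How often such an estimate holds was counted on some computed cases of the class; for further cases it may hold less often.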